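A: The forecaster's first thought, on seeing `C/[C:2](=[N:7]/[C:5](=O)C#N)[CH:3]=O` beside `C[C:2]#[N:7]` and `N#C[C:5](=O)[CH:3]=O`, was that everything would happen in one four-centre event.

B: Lay out the connectivity for me before we go on.

A: C2 carries a methyl group, the formyl carbon C3 and a double bond to N7. N7 is bonded to C5, and C5 bears a carbonyl oxygen and a cyano group. On the product side the formyl carbon sits on C5, and C2 and N7 are left as a nitrile with the methyl group still attached.

B: So C5-C3 forms, while C2-C3 breaks and C5-N7 breaks.

A: Yes. The reacting atoms C2, C3, C5 and N7 make up a ring of four atoms at the transition state.

B: How did the forecaster get from that ring to a barrier?

A: The forecaster reasoned that a four-centre array is awkward in geometry and poorly matched electronically. It expected the nitrile product to pay back some of that cost. The forecaster judged the barrier by balancing these two things against each other.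

B: And the lengths?

A: The forecaster thought that the oxygen and the cyano group would make C5 strongly electrophilic. It reasoned that C3 would be only a weak nucleophile, so it expected the new bond to be still long at the saddle point. The forecaster argued that C5-N7 would be weakened by its carbonyl neighbour and by the developing nitrile. It expected that bond to be stretched but not yet far gone.

B: Where on the path did it put the saddle point?

A: The forecaster pictured bond making and bond breaking as both partly advanced, so it expected a central transition state.

B: Good. Now the geometry from the calculation. What does the bond under formation look like?

A: The optimised saddle point has C5-C3 measuring 1.98 Å at the transition state, on its way to C5-C3 measuring 1.53 Å at the product end of the path. The blind forecast of 1.95 Å for C5-C3 at the transition state is 0.03 Å shorter than the calculated value and counts as a hit.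

B: Then the bond from the acyl carbon to nitrogen.

A: The path starts from C5-N7 measuring 1.39 Å at the reactant end of the path, and the saddle point shows C5-N7 measuring 1.71 Å at the transition state. For this distance, the forecast of 1.75 Å for C5-N7 is 0.04 Å longer than the calculated value and counts as a hit.

B: One bond of the ring is still missing from your account.

A: That is the bond holding the formyl group to C2. The reactant minimum has C2-C3 measuring 1.52 Å at the reactant end of the path, and at the top one finds C2-C3 measuring 2.22 Å at the transition state.

B: Lengths of different bond types are hard to set side by side. What do the bond orders say?

A: A convention comes in here: charges are IAO charges and bond orders are Wiberg bond orders in the IAO basis, at B3LYP-D3(BJ)/def2-SVP. On that footing, C2-C3 has made 78% of its change in bond order at the transition state. Next to it, C5-N7 has made 51% of its change in bond order, and C5-C3 has made 43% of its change in bond order.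

B: And the nitrile in the making?

A: The computed structure has C2-N7 with a bond order of 2.25.

B: Give me one figure for the whole set of bonds.

A: The three forming and breaking bonds have made 57% of their change in bond order on average. Regarding the place of the saddle point, the blind forecast that the transition state would be central holds: the transition state is central.

B: Is there any stop along the way?

A: By the computed profile, the path has a single stage.

B: Then the energies. On what footing are they quoted?

A: Throughout, the level is ωB97M-V/def2-TZVP//B3LYP-D3(BJ)/def2-SVP in the gas phase and the energies are given in electronic energy, unless something else is named; a barrier is counted from the minimum at the reactant end of the path. The two ends of the path are separated by a reaction energy in electronic energy between the minima at the two ends of the path at ωB97M-V/def2-TZVP//B3LYP-D3(BJ)/def2-SVP in the gas phase that comes to 5.3 kcal/mol.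

B: How high is the climb?

A: The calculation finds a barrier in electronic energy above the minimum at the reactant end of the path at ωB97M-V/def2-TZVP//B3LYP-D3(BJ)/def2-SVP in the gas phase that comes to 83.6 kcal/mol. The blind forecast of 42.0 kcal/mol for the barrier in electronic energy above the minimum at the reactant end of the path at ωB97M-V/def2-TZVP//B3LYP-D3(BJ)/def2-SVP in the gas phase lies 41.6 kcal/mol under the calculated value.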